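The step is drawn as `C[C:9](C)=[O+:8][O-:2].Fc1c(F)c(F)c(C[NH2:1])c(F)c1F>>C[C:9](C)([O:8][OH:2])[NH:1]Cc1c(F)c(F)c(F)c(F)c1F`. The step drawn here, read from left to right, is an addition of an N-H bond across a carbonyl oxide. On the left stand two molecules. The carbonyl oxide `C[C:9](C)=[O+:8][O-:2]` contains a chain of three atoms, C9, O8 and O2: C9 is doubly bonded to O8, O8 is singly bonded to O2, and the drawing places a formal positive charge on O8 and a formal negative charge on the terminal O2. Two methyl groups sit on C9, which carries no hydrogen. The second molecule, `[NH2:1]Cc1c(F)c(F)c(F)c(F)c1F`, is an amine: N1 bears two hydrogens, one of them named H1, and a methylene group. That methylene group joins N1 to a six-membered benzene ring, and each of the other five ring carbons bears a fluorine atom. On the right stands one molecule, `C[C:9](C)([NH:1]Cc1c(F)c(F)c(F)c(F)c1F)[O:8][OH:2]`. In it the new bond C9-N1 links the central carbon of the former carbonyl oxide to the amine nitrogen, and the new bond O2-H1 places a hydrogen on the terminal oxygen. The bond N1-H1 is lost, as H1 passes from N1 to O2. C9-O8 drops to a single bond, and the drawing of the product carries no formal charge on O8 or O2. C9 now bears two methyl groups, O8 and N1. O8 and O2 make up a hydroperoxide group, attached to C9 through O8 and ending in H1. N1 now bears C9, the methylene group and one remaining hydrogen. Both levels are run on one set of geometries, from B3LYP-D3(BJ)/def2-SVP; each reaction energy is taken between the separate, relaxed molecules of the two sides; the comparison is of electronic energies in the gas phase. For this step the calculation gives a reaction energy of -43.4 kcal/mol at M06-2X/def2-TZVP and of -42.5 kcal/mol at ωB97M-V/def2-TZVP: the reaction energy shifts by +0.9 kcal/mol. Over 41 counted steps of this class, the shift has its median at +0.9 kcal/mol; +0.4 kcal/mol to +1.6 kcal/mol holds eight of ten; this step is among those counted and lies inside that span. For a further step of this class, add 0.9 kcal/mol to the value at M06-2X/def2-TZVP, and the result estimates that step's reaction energy at ωB97M-V/def2-TZVP; 0.7 kcal/mol is the margin (how far that span reaches from its median); what the margin covers is the shift's spread among the counted steps, not the error of either level; in this class the margin exceeds half of the median shift (0.7 kcal/mol against 0.9 kcal/mol): eight of ten counted steps shift the same way, by anything from +0.4 kcal/mol to +1.6 kcal/mol, so the rule gives the direction rather than the size. On this step -43.4 kcal/mol plus 0.9 kcal/mol gives -42.5 kcal/mol, which is the value computed at ωB97M-V/def2-TZVP to the tenth; without the median shift the two values lie 0.9 kcal/mol apart.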